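Question: for the addition of `C#[N+][CH2-]` to `C=CN(C)C`, how high is the barrier, and what does that word mean once the kind of energy and the starting point of the count are named?

Read the structures as drawn. In `[CH:7]#[N+:4][CH2-:9]` the positively charged N4 lies between C7, which bears one hydrogen, and the negatively charged methylene end C9. In `CN(C)[CH:1]=[CH2:6]` the dimethylamino group sits on C1, and C6 is an unsubstituted methylene end. In the product `CN(C)[C@@H:1]1[CH:7]=[N:4][CH2:9][CH2:6]1` two bonds are new: C7-C1 forms and C9-C6 forms, so a five-membered ring closes. C1-C6 drops to a single bond, and C7-N4 drops from a triple to a double bond.

The forecaster reasoned that a poorly stabilised dipole is turned into ordinary single bonds in a ring, so it expected a strongly negative reaction energy. The forecaster thought that both partners push electrons and that this way of joining them pairs like ends with like ends. Charge transfer should then help little at the saddle point. The forecaster argued that the small dipole reacts readily even with plain alkenes, so the barrier should stay low, and the amino group beside C1 was expected to add somewhat to it.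

A convention comes before any energy: unless something else is named, an energy here is an electronic energy at ωB97M-V/def2-TZVP on geometries from B3LYP-D3(BJ)/def2-SVP in the gas phase, and a barrier is counted from the separated molecules. With it, the calculation finds a 9.0 kcal/mol barrier in electronic energy above the separated molecules at ωB97M-V/def2-TZVP//B3LYP-D3(BJ)/def2-SVP in the gas phase. On this quantity, the blind forecast of 10.0 kcal/mol for the barrier in electronic energy above the separated molecules at ωB97M-V/def2-TZVP//B3LYP-D3(BJ)/def2-SVP in the gas phase was 1.0 kcal/mol too high, which counts as a hit. The blind forecast of -62.0 kcal/mol for the reaction energy in electronic energy between the separate, relaxed molecules of the two sides at ωB97M-V/def2-TZVP//B3LYP-D3(BJ)/def2-SVP in the gas phase was 7.9 kcal/mol too high.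

Now the kind of energy is varied. Zero-point energy is the vibrational energy that a molecule keeps even in its ground vibrational state. With it included, the same saddle point stands for a 10.8 kcal/mol barrier in electronic energy with zero-point energy above the separated molecules at ωB97M-V/def2-TZVP//B3LYP-D3(BJ)/def2-SVP in the gas phase. The enthalpy version is a 10.0 kcal/mol barrier in enthalpy above the separated molecules at ωB97M-V/def2-TZVP//B3LYP-D3(BJ)/def2-SVP in the gas phase. The harmonic free energy yields a 22.5 kcal/mol barrier in free energy (harmonic, 1 atm) above the separated molecules at ωB97M-V/def2-TZVP//B3LYP-D3(BJ)/def2-SVP in the gas phase. Treating the low modes differently gives a 22.8 kcal/mol barrier in free energy (low modes after Grimme, 1 atm) above the separated molecules at ωB97M-V/def2-TZVP//B3LYP-D3(BJ)/def2-SVP in the gas phase. Changing the standard state of the harmonic value leaves a 20.6 kcal/mol barrier in free energy (harmonic, 1 M) above the separated molecules at ωB97M-V/def2-TZVP//B3LYP-D3(BJ)/def2-SVP in the gas phase.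

Finally the starting point of the count. The two partners form a complex on their way to the saddle point, and from there the climb is a 12.9 kcal/mol barrier in electronic energy above the complex of the two partners at ωB97M-V/def2-TZVP//B3LYP-D3(BJ)/def2-SVP in the gas phase. The free-energy counterpart from that zero is a 16.4 kcal/mol barrier in free energy (harmonic, 1 M) above the complex of the two partners at ωB97M-V/def2-TZVP//B3LYP-D3(BJ)/def2-SVP in the gas phase.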